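Read as drawn, the diene `[CH2:9]=[CH:6][C:4](=[CH2:5])Br` carries a bromine atom on C4, one of its two inner carbons, while C6, the other inner carbon, bears only hydrogen; C5 and C9 are the two methylene ends. In the partner `[CH2:7]=[CH:3]C(=O)OCC#N` the reacting alkene is C3 and C7, with the ester group, itself ending in a cyanomethyl unit, attached to C3, and C7 an unsubstituted methylene end. The labelled reaction is `Br[C:4]([CH:6]=[CH2:9])=[CH2:5].N#CCOC(=O)[CH:3]=[CH2:7]>>N#CCOC(=O)[C@H:3]1[CH2:5][C:4](Br)=[CH:6][CH2:9][CH2:7]1`. Two bonds form, C9-C7 and C5-C3. C9-C6, C4-C5 and C7-C3 each drop to a single bond, and C6-C4 rises to a double bond. The product `N#CCOC(=O)[C@@H:3]1[CH2:7][CH2:9][CH:6]=[C:4](Br)[CH2:5]1` is a cyclohexene in which the ester-bearing C3 is joined through C5 to the bromine-bearing C4.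

At the saddle point the reacting atoms form a ring of six atoms, with the diene s-cis and the approach exo. This saddle point and the minima on both sides were optimised at B3LYP-D3(BJ)/def2-SVP in the gas phase; each further level enters as a single point on those geometries. What remains open is how high the barrier is, and by how much that number differs when another level is named. For what comes next, energies are given in electronic energy at B3LYP-D3(BJ)/def2-SVP in the gas phase, unless something else is named, and a barrier is counted from the separated molecules.

The shifts are taken before the barriers. Within the same family of levels, set against B3LYP-D3(BJ)/def2-SVP, B3LYP/6-31G(d)//B3LYP-D3(BJ)/def2-SVP raises the barrier, counted from the separated molecules, by 8.4 kcal/mol, both in electronic energy in the gas phase. With the dispersion term kept in place, set against B3LYP-D3(BJ)/def2-SVP, B3LYP-D3(BJ)/6-31G(d)//B3LYP-D3(BJ)/def2-SVP lowers the barrier, counted from the separated molecules, by 1.1 kcal/mol, both in electronic energy in the gas phase. The contribution of that term is available separately: at B3LYP-D3(BJ)/def2-SVP, in electronic energy, the D3(BJ) dispersion term lowers the barrier, counted from the separated molecules, by 9.5 kcal/mol. Turning to the two levels with the triple-zeta basis set, set against B3LYP-D3(BJ)/def2-SVP, M06-2X/def2-TZVP//B3LYP-D3(BJ)/def2-SVP raises the barrier, counted from the separated molecules, by 5.8 kcal/mol, both in electronic energy in the gas phase. For the remaining level, set against B3LYP-D3(BJ)/def2-SVP, ωB97X-D/def2-TZVP//B3LYP-D3(BJ)/def2-SVP raises the barrier, counted from the separated molecules, by 7.0 kcal/mol, both in electronic energy in the gas phase.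

How high, then, is the barrier of this one step under each name? As computed, with the saddle point and the minima on both sides kept as optimised at B3LYP-D3(BJ)/def2-SVP, the barrier in electronic energy above the separated molecules in the gas phase comes to 8.9 kcal/mol at B3LYP-D3(BJ)/def2-SVP, 17.4 kcal/mol at B3LYP/6-31G(d), 18.4 kcal/mol at B3LYP/def2-SVP, 7.8 kcal/mol at B3LYP-D3(BJ)/6-31G(d), 14.7 kcal/mol at M06-2X/def2-TZVP and 15.9 kcal/mol at ωB97X-D/def2-TZVP.

The reaction energies are a separate matter. At the geometry's own level the calculation gives a reaction energy in electronic energy between the separate, relaxed molecules of the two sides at B3LYP-D3(BJ)/def2-SVP in the gas phase that comes to -47.9 kcal/mol. The single points supply a reaction energy in electronic energy between the separate, relaxed molecules of the two sides at B3LYP/6-31G(d)//B3LYP-D3(BJ)/def2-SVP in the gas phase that comes to -41.1 kcal/mol. Beside it stands a reaction energy in electronic energy between the separate, relaxed molecules of the two sides at B3LYP/def2-SVP//B3LYP-D3(BJ)/def2-SVP in the gas phase that comes to -40.9 kcal/mol. Next in the order of levels comes a reaction energy in electronic energy between the separate, relaxed molecules of the two sides at B3LYP-D3(BJ)/6-31G(d)//B3LYP-D3(BJ)/def2-SVP in the gas phase that comes to -48.2 kcal/mol. The two remaining levels yield a reaction energy in electronic energy between the separate, relaxed molecules of the two sides at M06-2X/def2-TZVP//B3LYP-D3(BJ)/def2-SVP in the gas phase that comes to -46.7 kcal/mol and a reaction energy in electronic energy between the separate, relaxed molecules of the two sides at ωB97X-D/def2-TZVP//B3LYP-D3(BJ)/def2-SVP in the gas phase that comes to -48.8 kcal/mol.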